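Look at `[CH2:9]=[CH:3][O:6][C@@H:7]([CH:2]=[CH2:4])C1CC1` with me and start from what you can see. C7 carries the cyclopropyl ring, the oxygen O6 and the vinyl carbon C2. O6 also carries a second vinyl group, through C3. So a cyclopropyl ring stands right on a reacting atom, and none of its own bonds changes. With the labels on, you have `C1CC1[C@@H:7]([O:6][CH:3]=[CH2:9])[CH:2]=[CH2:4]`. Walk along the chain: C4, C2, C7, O6, C3, C9. That is six atoms, with a methylene end at each terminus.

Which bonds change? C9-C4 forms and O6-C7 breaks. C3-O6 rises to a double bond and C7-C2 rises to a double bond, while C9-C3 and C2-C4 each drop to a single bond. You can write the whole step as `C1CC1[C@@H:7]([O:6][CH:3]=[CH2:9])[CH:2]=[CH2:4]>>C1CC1/[CH:7]=[CH:2]\[CH2:4][CH2:9][CH:3]=[O:6]`.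

Where is the fork, then? All four paths make and break the same bonds, and at each transition state the reacting atoms form a ring of six atoms. The paths differ by name: the chair Z-alkene path, the boat Z-alkene path, the boat E-alkene path and the chair E-alkene path. The two Z-alkene paths end in `O=CCC/C=C\C1CC1`, and the two E-alkene paths end in `O=CCC/C=C/C1CC1`.

What should the two shapes do? The forecaster reasoned that a chair would keep the two three-atom fragments staggered. A boat should force them to eclipse each other, and both boat paths should then sit above both chair paths. The forecaster argued that the cyclopropyl group would decide E against Z within each shape. Placed pseudo-equatorially it should stay clear of the ring and unwind into the E-alkene. Placed pseudo-axially it should lean over the ring and unwind into the Z-alkene, and that orientation should carry a penalty in chair and boat alike. The forecaster judged that this penalty would be smaller than the gap between chair and boat. The boat Z-alkene path should then carry both burdens. The forecaster expected that the barriers would rise from the chair E-alkene path through the chair Z-alkene path and the boat E-alkene path to the boat Z-alkene path.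

What follows is electronic energy at ωB97M-V/def2-TZVP on geometries from B3LYP-D3(BJ)/def2-SVP in the gas phase wherever nothing else is named, with each barrier counted from the reactant at its lowest located minimum. The blind forecast that the barriers would rise in the order the chair E-alkene path, the chair Z-alkene path, the boat E-alkene path and the boat Z-alkene path holds: in rising order of the barrier in electronic energy above the reactant at its lowest located minimum at ωB97M-V/def2-TZVP//B3LYP-D3(BJ)/def2-SVP in the gas phase: the chair E-alkene path, 30.2 kcal/mol; the chair Z-alkene path, 32.1 kcal/mol; the boat E-alkene path, 34.6 kcal/mol; the boat Z-alkene path, 36.2 kcal/mol.

Look closer at the two chairs. The barrier in electronic energy above the reactant at its lowest located minimum at ωB97M-V/def2-TZVP//B3LYP-D3(BJ)/def2-SVP in the gas phase of the chair Z-alkene path lies 1.9 kcal/mol above that of the chair E-alkene path. Of this pair, the chair E-alkene path is favoured over the chair Z-alkene path, of the paths computed. Now the two E-alkene paths: the barrier in electronic energy above the reactant at its lowest located minimum at ωB97M-V/def2-TZVP//B3LYP-D3(BJ)/def2-SVP in the gas phase of the boat E-alkene path lies 4.4 kcal/mol above that of the chair E-alkene path. Across all four you have a range of 6.0 kcal/mol between the lowest and the highest value of the barrier in electronic energy above the reactant at its lowest located minimum at ωB97M-V/def2-TZVP//B3LYP-D3(BJ)/def2-SVP in the gas phase in the series.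

What about the product side? The calculation has a reaction energy on the chair E-alkene path of -17.6 kcal/mol in electronic energy between the separate, relaxed molecules of the two sides at ωB97M-V/def2-TZVP//B3LYP-D3(BJ)/def2-SVP in the gas phase. Beside it stands a reaction energy on the chair Z-alkene path of -16.8 kcal/mol in electronic energy between the separate, relaxed molecules of the two sides at ωB97M-V/def2-TZVP//B3LYP-D3(BJ)/def2-SVP in the gas phase.

Now go inside the transition states. The bond orders are of Wiberg's kind, in the IAO basis, at B3LYP-D3(BJ)/def2-SVP. Where do they stand on the path? The transition state is central in all four paths.

How far has each path come? On average the two forming and breaking bonds stand at 43% of their change in bond order at the transition state of the chair Z-alkene path, and at the transition state of the chair Z-alkene path, C9-C4 is less advanced than O6-C7. Then on average the two forming and breaking bonds stand at 44% of their change in bond order at the transition state of the boat Z-alkene path, and at the transition state of the boat Z-alkene path, O6-C7 is further along than C9-C4. Staying with the boats, on average the two forming and breaking bonds stand at 44% of their change in bond order at the transition state of the boat E-alkene path, and O6-C7 is further along than C9-C4 at the transition state of the boat E-alkene path. For the remaining path, on average the two forming and breaking bonds stand at 42% of their change in bond order at the transition state of the chair E-alkene path, and at the transition state of the chair E-alkene path, O6-C7 is further along than C9-C4.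

How even are the two changes? The optimised structures come with a synchronicity of 0.66 at the transition state of the chair Z-alkene path and a synchronicity of 0.58 at the transition state of the boat Z-alkene path. For the E-alkene paths you read a synchronicity of 0.56 at the transition state of the boat E-alkene path and a synchronicity of 0.63 at the transition state of the chair E-alkene path.

Now the distances themselves. For the bond that breaks, in rising order of the length of O6-C7 at the transition state: the chair E-alkene path, 1.96 Å, and the chair Z-alkene path, 1.97 Å, about the same; the boat E-alkene path, 2.03 Å, and the boat Z-alkene path, 2.03 Å, about the same. For the bond that forms, in rising order of the length of C9-C4 at the transition state: the chair Z-alkene path, 2.43 Å, and the chair E-alkene path, 2.46 Å, about the same; the boat Z-alkene path, 2.51 Å, and the boat E-alkene path, 2.52 Å, about the same.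

Does the barrier go along with the C9-C4 distance at the transition state?

Among the four paths, in every pair that differs in both, the lower barrier in electronic energy above the reactant at its lowest located minimum at ωB97M-V/def2-TZVP//B3LYP-D3(BJ)/def2-SVP in the gas phase goes with the shorter C9-C4 distance at the transition state; in two further pairs the barrier differs though that distance does not.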